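Student: In `COc1ccc(-[c:8]2[n:7][s:9][c:4](=O)[o:2]2)o1>>COc1ccc([C:8]#[N+:7][S-:9])o1.O=[C:4]=[O:2]`, which bonds have to be made and which broken, and between which atoms?

Tutor: Two bonds break, C8-O2 and S9-C4, and no two atoms that stand apart on the left are joined on the right. As drawn, from left to right, this step is a loss of carbon dioxide from a 1,3,4-oxathiazol-2-one to a nitrile sulfide. The reactant has a five-membered ring of one oxygen, one nitrogen, one sulfur and two carbons, joined by a single bond to a furan ring. Its ring atoms run C8, N7, S9, C4, O2 and back to C8. C4 is a carbonyl carbon: it bears an oxygen outside the ring by a double bond, and it is bonded to S9 and O2. C8 bears the furan ring, through a furan carbon next to the furan oxygen, and a methoxy group stands on the other carbon next to that oxygen. On the right stand two molecules. In the nitrile sulfide, C8 is triply bonded to N7, which carries a formal positive charge, and S9 is the terminal atom, with a formal negative charge. The other molecule is carbon dioxide, made of C4 and its two oxygens. C4-O2 rises to a double bond.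

The two levels differ in how the energy is computed, not in the structures: the geometries are those of B3LYP-D3(BJ)/def2-SVP; reaction energies are differences between the separate, relaxed molecules of the two sides; the comparison is of electronic energies in the gas phase. From B3LYP-D3(BJ)/def2-SVP to ωB97M-V/def2-TZVP this step's reaction energy goes from 13.4 kcal/mol to 21.2 kcal/mol, a shift of +7.8 kcal/mol. For this class (261 counted steps), shifts run from +6.1 kcal/mol to +9.0 kcal/mol in eight cases of ten, with a median of +7.5 kcal/mol; this step, one of those counted, lies inside that span. As to a further step of the class, its reaction energy at B3LYP-D3(BJ)/def2-SVP plus 7.5 kcal/mol stands for the one at ωB97M-V/def2-TZVP, give or take 1.5 kcal/mol, that span's farthest reach from its median; the margin tells how well the one level can stand in for the other in this class, not how accurate either is. Worked on this step, 13.4 kcal/mol plus 7.5 kcal/mol makes 20.9 kcal/mol; at ωB97M-V/def2-TZVP the calculation gives 21.2 kcal/mol; the difference, 0.3 kcal/mol, is inside the margin.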